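`N#Cc1cccc(-c2ccc[n:8][c:1]2[N:6]=[N+:4]=[N-:3])c1`

In the azide, the azide group sits on C1, the ring carbon next to the pyridine nitrogen N8. Of the azide chain, N6 is bonded to C1, N4 stands in the middle and N3 is the free end. The ring carbon on the other side of C1 carries a benzene ring with a cyano group meta to the link. The step is drawn as `N#Cc1cccc(-c2ccc[n:8][c:1]2[N:6]=[N+:4]=[N-:3])c1>>N#Cc1cccc(-c2ccc[n:8]3[c:1]2[n:6][n:4][n:3]3)c1`. The new bond N8-N3 forms between the chain end and the ring nitrogen, and no bond breaks. The product holds a five-membered ring fused to the six-membered pyridine ring. The step drawn here, read from left to right, is an azide-tetrazole ring closure.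

The forecaster reasoned that N3 could reach N8 with a modest bending of the azide unit, and it expected the height of the barrier to rest on this easy approach. The forecaster thought the cyano group would make N8 slightly less nucleophilic, and it judged the effect modest across the twisted biaryl link. The forecaster expected the closure to release energy, since the stabilisation gained in the fused rings should be partly offset by what the azide unit and the pyridine ring give up.

Energies are given in electronic energy at ωB97M-V/def2-TZVP//B3LYP-D3(BJ)/def2-SVP in the gas phase, unless something else is named, and a barrier is counted from the reactant at its lowest located minimum. The calculation gives a 19.5 kcal/mol barrier in electronic energy above the reactant at its lowest located minimum at ωB97M-V/def2-TZVP//B3LYP-D3(BJ)/def2-SVP in the gas phase for the closure. The blind forecast of 20.0 kcal/mol for the barrier in electronic energy above the reactant at its lowest located minimum at ωB97M-V/def2-TZVP//B3LYP-D3(BJ)/def2-SVP in the gas phase was 0.5 kcal/mol too high, which counts as a hit.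

The step involves one molecule, so no separated partners enter the count. The path has a starting minimum of its own, and there the count gives a 19.5 kcal/mol barrier in electronic energy above the minimum at the reactant end of the path at ωB97M-V/def2-TZVP//B3LYP-D3(BJ)/def2-SVP in the gas phase.

The level of theory is the next thing to vary. Keeping the structures of the saddle point and of the minima on both sides as B3LYP-D3(BJ)/def2-SVP gave them, the barrier in electronic energy above the reactant at its lowest located minimum in the gas phase is 19.4 kcal/mol at B3LYP-D3(BJ)/def2-SVP, 21.9 kcal/mol at M06-2X/6-311+G(d,p), 19.8 kcal/mol at PBE0-D3(BJ)/def2-SVP, 19.2 kcal/mol at PBE0-D3(BJ)/def2-TZVP and 19.5 kcal/mol at ωB97M-V/def2-TZVP. Set against B3LYP-D3(BJ)/def2-SVP, M06-2X/6-311+G(d,p)//B3LYP-D3(BJ)/def2-SVP raises the barrier, counted from the reactant at its lowest located minimum, by 2.5 kcal/mol, both in electronic energy in the gas phase. Set against B3LYP-D3(BJ)/def2-SVP, PBE0-D3(BJ)/def2-SVP//B3LYP-D3(BJ)/def2-SVP moves the barrier, counted from the reactant at its lowest located minimum, by 0.4 kcal/mol, which counts as about the same, both in electronic energy in the gas phase, and set against B3LYP-D3(BJ)/def2-SVP, PBE0-D3(BJ)/def2-TZVP//B3LYP-D3(BJ)/def2-SVP moves the barrier, counted from the reactant at its lowest located minimum, by 0.2 kcal/mol, which counts as about the same, both in electronic energy in the gas phase.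

Solvent enters last. Going from the gas phase to a conductor-like polarizable continuum model of acetonitrile at B3LYP-D3(BJ)/def2-SVP, in electronic energy, moves the barrier, counted from the reactant at its lowest located minimum, by 0.7 kcal/mol, which counts as about the same, while going from the gas phase to the SMD (solvation model based on density) continuum model of acetonitrile at B3LYP-D3(BJ)/def2-SVP, in electronic energy, lowers the barrier, counted from the reactant at its lowest located minimum, by 1.4 kcal/mol. Going from the gas phase to a conductor-like polarizable continuum model of toluene at B3LYP-D3(BJ)/def2-SVP, in electronic energy, moves the barrier, counted from the reactant at its lowest located minimum, by 0.3 kcal/mol, which counts as about the same, while going from the gas phase to the SMD (solvation model based on density) continuum model of toluene at B3LYP-D3(BJ)/def2-SVP, in electronic energy, moves the barrier, counted from the reactant at its lowest located minimum, by 1.0 kcal/mol, which counts as about the same.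

What remains is where the step leads. The path ends with a -5.7 kcal/mol reaction energy in electronic energy between the minima at the two ends of the path at ωB97M-V/def2-TZVP//B3LYP-D3(BJ)/def2-SVP in the gas phase. The closure has a -5.7 kcal/mol reaction energy in electronic energy between the separate, relaxed molecules of the two sides at ωB97M-V/def2-TZVP//B3LYP-D3(BJ)/def2-SVP in the gas phase. The step shows a -1.0 kcal/mol reaction energy in electronic energy between the minima at the two ends of the path at B3LYP-D3(BJ)/def2-SVP in the gas phase. The blind forecast of -4.0 kcal/mol for the reaction energy in electronic energy between the separate, relaxed molecules of the two sides at ωB97M-V/def2-TZVP//B3LYP-D3(BJ)/def2-SVP in the gas phase was 1.7 kcal/mol too high, which counts as a hit.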